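`CCC[S@:8](=O)[O:5][C:1](C)(C)[C:4]#[CH:9]`

C9-S8 has to form and C1-O5 has to break; that is what this step must do. Here is the reaction as drawn, with the reacting atoms numbered: `CCC[S@:8](=O)[O:5][C:1](C)(C)[C:4]#[CH:9]>>CCC[S:8](=O)([CH:9]=[C:4]=[C:1](C)C)=[O:5]`

As drawn, from left to right, this step is a [2,3] rearrangement of a propargyl sulfinate to an allenyl sulfone.

Take the left side atom by atom. C1 is a tertiary carbon: it carries two methyl groups, the oxygen O5 and the alkyne carbon C4. C4 is triple-bonded to C9, the end of the alkyne, which carries one hydrogen. O5 links C1 to the sulfur S8, and S8 also holds a propyl chain and a second oxygen, drawn double. S8 is drawn as a stereocentre on this side.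

On the right side the connections have moved. S8 is now bonded to C9 and holds the propyl chain and two oxygens, both drawn double, and it is no stereocentre any more. O5 is bonded to S8 alone. C9, C4 and C1 have become an allene, with the two methyl groups still on C1 and the hydrogen still on C9. The propyl chain stays as it is on both sides.

In the drawing, C4-C1 gains double-bond character, O5-S8 gains double-bond character, and C9-C4 goes from triple to double. At the transition state the reacting atoms form a ring of five atoms.

What follows is electronic energy at B3LYP-D3(BJ)/def2-SVP in the gas phase, with each barrier counted from the minimum at the reactant end of the path, wherever nothing else is named. Bond orders are Wiberg bond orders in the IAO basis.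

The atoms to keep an eye on are C9 and S8, then C1 and O5. In the computed path, 1% into the stretch of the path in which the bonds change, the electronic energy at B3LYP-D3(BJ)/def2-SVP in the gas phase stands at 16.3 kcal/mol above the minimum at the reactant end of the path; C9-S8 is 2.67 Å long (bond order 0.05), C1-O5 is 1.49 Å long (0.86).

Where on the path does the transition state lie? The transition state is reached at 39% of the stretch of the path in which the bonds change.

And how high does it stand? In the calculation, the climb comes out as a barrier of 30.4 kcal/mol at B3LYP-D3(BJ)/def2-SVP in the gas phase, in electronic energy, above the minimum at the reactant end of the path. Next to it stands a barrier of 30.9 kcal/mol at ωB97M-V/def2-TZVP//B3LYP-D3(BJ)/def2-SVP in the gas phase, in electronic energy, above the minimum at the reactant end of the path.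

How far have C9-S8 and C1-O5 moved at that point? At the transition state the two forming and breaking bonds stand, on average, at 45% of their change in bond order; under 40% counts as early and over 60% as late, so it is central; the per cent of the stretch measures something else, the place on the way.

The path has a single stage.

What has become of C9-S8 and C1-O5 at a point beyond the transition state? 75% into the stretch of the path in which the bonds change, the electronic energy at B3LYP-D3(BJ)/def2-SVP in the gas phase stands at 21.0 kcal/mol above the minimum at the reactant end of the path; C9-S8 is 2.05 Å long (bond order 0.57), C1-O5 is 2.27 Å long (0.11).

The path goes on beyond the point at 75% of that stretch: the energy there is still 22.2 kcal/mol above the minimum at the product end of the path. The step comes out with a -1.2 kcal/mol reaction energy at B3LYP-D3(BJ)/def2-SVP in the gas phase, in electronic energy, between the minima at the two ends of the path. A basis as small as def2-SVP describes oxidised sulfur poorly. With the geometries unchanged, a better level, ωB97M-V/def2-TZVP, gives this step a reaction energy of -12.8 kcal/mol.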